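`O=[C:8]=[CH:1]Br.C1CC1[CH:9]=[O:3]`

Look at the drawing, and you find a bromine on C1 and a cyclopropyl group on C9: `O=[C:8]=[CH:1]Br.C1CC1[CH:9]=[O:3]>>O=[C:8]1[C@@H:1](Br)[C@H:9](C2CC2)[O:3]1`.

The step drawn here, read from left to right, is a [2+2] cycloaddition of a ketene with a carbonyl compound to a beta-lactone.

What is the molecule on the left? It is bromoketene, `O=[C:8]=[CH:1]Br`. C8 is the central carbon of the ketene: it carries a double bond to an oxygen and a double bond to C1, and it has no hydrogen. C1 is the end carbon, and it bears one hydrogen and the bromine.

And its partner? That is cyclopropanecarbaldehyde, `C1CC1[CH:9]=[O:3]`. Its carbonyl carbon C9 bears one hydrogen and the cyclopropyl group, and it is double-bonded to O3. The carbons of the cyclopropyl group carry no labels, and you find that group unchanged on the right-hand side.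

Which bonds change? Two bonds form, both between the two molecules. C1-C9 forms, and it joins the bromine-bearing carbon of the ketene to the carbonyl carbon of the aldehyde. C8-O3 forms, and it joins the central ketene carbon to the aldehyde oxygen. No bond breaks outright: C1-C8 drops to a single bond, and C9-O3 drops to a single bond.

What is new on the right? The product, `O=[C:8]1[C@@H:1](Br)[C@H:9](C2CC2)[O:3]1`, has a four-membered ring of three carbons and one oxygen. C8 is now the carbonyl carbon of that ring, and O3 is its ring oxygen. C1 and C9 each now bear four different groups, and the drawing fixes a configuration at both.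

Electronic energies in the gas phase, barriers from the separated molecules; both levels on geometries from B3LYP-D3(BJ)/def2-SVP. At B3LYP/def2-SVP this step's barrier is 17.4 kcal/mol, at B3LYP-D3(BJ)/def2-SVP 13.1 kcal/mol: a move by -4.3 kcal/mol. Among the 357 steps of its class computed alike the median move is -5.8 kcal/mol; between -7.6 kcal/mol and -4.4 kcal/mol lie eight of ten: this step lies over the upper end of that span. A next step of this class computed alike: its barrier at B3LYP/def2-SVP plus the class's median, give or take 1.8 kcal/mol, is what to expect at B3LYP-D3(BJ)/def2-SVP: it held in eight of ten or more of these steps. Held against this step: the sum, 11.6 kcal/mol, lies 1.5 kcal/mol from the barrier at B3LYP-D3(BJ)/def2-SVP, 13.1 kcal/mol: inside the allowance.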